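Notes to self on `C#[C:5][CH2:7][C:2](O)=[O:4]>>C#[C:5][O:4][C:2](O)=[CH2:7]`. Start from what is drawn. In the reactant `C#[C:5][CH2:7][C:2](O)=[O:4]`, the methylene carbon C7 sits between two groups: on one side the alkyne carbon C5, which carries the terminal ethynyl end, and on the other the carboxyl carbon C2. C2 bears a hydroxyl group and the carbonyl oxygen O4. In the product `C#[C:5][O:4][C:2](O)=[CH2:7]` the ethynyl group hangs on O4, and C7 has become a terminal methylene attached to C2 alone.

Reading the two drawings against each other gives the bond changes. O4-C5 forms. C7-C5 breaks. C2-C7 rises to a double bond, and C2-O4 drops to a single bond. The ethynyl group therefore shifts from carbon to oxygen across the carboxyl carbon, and the hydroxyl group on C2 stays where it is. At the saddle point the reacting atoms C5, C7, C2 and O4 form a ring of four atoms.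

The saddle point and the minima on both sides were optimised once, at B3LYP-D3(BJ)/def2-SVP; the other levels are single points on those geometries. Questions for myself: how high is the barrier at the geometry's own level? What do the other two levels give for it? What does the dispersion term do to it?

Convention before any energy: the level is B3LYP-D3(BJ)/def2-SVP in the gas phase and the energies are given in electronic energy, unless something else is named; a barrier is counted from the minimum at the reactant end of the path.

For the barriers, on the geometries optimised at B3LYP-D3(BJ)/def2-SVP, the saddle point's and those of the minima on both sides, the barrier in electronic energy above the minimum at the reactant end of the path in the gas phase comes to 96.0 kcal/mol at B3LYP-D3(BJ)/def2-SVP, 95.9 kcal/mol at B3LYP/def2-SVP and 98.7 kcal/mol at M06-2X/def2-TZVP.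

Reaction energies next, same order of levels. The geometry's own level yields a reaction energy of 42.3 kcal/mol in electronic energy between the minima at the two ends of the path at B3LYP-D3(BJ)/def2-SVP in the gas phase. With the dispersion term left out, the computed value is a reaction energy of 42.3 kcal/mol in electronic energy between the minima at the two ends of the path at B3LYP/def2-SVP//B3LYP-D3(BJ)/def2-SVP in the gas phase. The third level comes out with a reaction energy of 40.7 kcal/mol in electronic energy between the minima at the two ends of the path at M06-2X/def2-TZVP//B3LYP-D3(BJ)/def2-SVP in the gas phase.

Now the shifts in the barrier. On the dispersion term: at B3LYP-D3(BJ)/def2-SVP, in electronic energy, the D3(BJ) dispersion term moves the barrier, counted from the minimum at the reactant end of the path, by 0.1 kcal/mol, which counts as about the same. For the remaining level, set against B3LYP-D3(BJ)/def2-SVP, M06-2X/def2-TZVP//B3LYP-D3(BJ)/def2-SVP raises the barrier, counted from the minimum at the reactant end of the path, by 2.8 kcal/mol, both in electronic energy in the gas phase.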